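`C[N+:7](=[CH2:8])[N-:4]C(=O)C(F)(F)F.FC(F)(F)[C:3]#[CH:1]>>C[N:7]1[CH2:8][C:3](C(F)(F)F)=[CH:1][N:4]1C(=O)C(F)(F)F`

`C[N+:7](=[CH2:8])[N-:4]C(=O)C(F)(F)F.OC[C:3]#[CH:1]>>C[N:7]1[CH2:8][C:3](CO)=[CH:1][N:4]1C(=O)C(F)(F)F`

The pair shown is made of two reactions of a single class: each time, from left to right as drawn, a 1,3-dipolar cycloaddition of an azomethine imine to an alkyne.

Same in both reactions: the azomethine imine on the left-hand side. N7 carries a methyl group and the plus charge and is double-bonded to the methylene carbon C8; it is also bonded to N4, which carries the minus charge and a trifluoroacetyl group. Also the same: the terminal alkyne carbon C1, with its hydrogen, triple-bonded to C3. The left-hand side is two separate molecules, the azomethine imine and a terminal alkyne. The right-hand side is one neutral molecule with a five-membered ring. The ring atoms are N7, C8, C3, C1 and N4, in that sequence. New on the right, for both members: C8-C3 forms and N4-C1 forms. No pair of atoms loses its bond outright. C8-N7 drops to a single bond, and C3-C1 drops to a double bond; the formal charges on N7 and N4 are gone. The one changed group: in the trifluoromethyl member C3 bears a trifluoromethyl group, in the hydroxymethyl member a hydroxymethyl group. On the left-hand side it sits on the alkyne carbon C3, directly on an atom whose bonds change. On the right-hand side it is on C3 again, now a ring carbon that carries the new C8-C3 bond.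

Only the medium changes; the reaction energies stay electronic and at B3LYP-D3(BJ)/def2-SVP; the structures of reactants and products were optimised once, in the gas phase, and both media use them; two reaction energies within 1.0 kcal/mol of each other are too close to call; otherwise the more negative one is named as the lower; for both members the reaction energy is taken between the separate, relaxed molecules of the two sides, right-hand side less left-hand side. Taken in the gas phase, the reaction energy is -68.3 kcal/mol in the trifluoromethyl member's case and -62.8 kcal/mol in the hydroxymethyl member's, so that the trifluoromethyl member lies 5.5 kcal/mol lower. In a conductor-like polarizable continuum model of toluene the reaction energy of the trifluoromethyl member is -65.2 kcal/mol and that of the hydroxymethyl member -59.6 kcal/mol; the two differ by 5.6 kcal/mol, with the trifluoromethyl member the lower. The difference, the hydroxymethyl member's reaction energy less the trifluoromethyl member's, is what a formal exchange would cost or give: the hydroxymethyl member's reaction forwards together with the trifluoromethyl member's backwards. The shifts from the gas phase to the conductor-like model of toluene are +3.1 kcal/mol (the trifluoromethyl member) and +3.2 kcal/mol (the hydroxymethyl member): the difference goes from +5.5 kcal/mol to +5.6 kcal/mol, a change of 0.1 kcal/mol. In this class, where 263 pairs of 257 reactions are counted, signs aside, the median is 3.1 kcal/mol for a reaction energy's shift and 0.3 kcal/mol for a difference's change, and 0.7 kcal/mol bounds the change in eight pairs out of ten; 197 pairs can be ranked in the gas phase, and in the conductor-like model of toluene the ranking is unchanged in 191, reversed in none and lost, as too close, in 6; this pair was itself counted for the class. For one more pair from the class, the difference in the gas phase serves as the estimate in the conductor-like model of toluene, to within 0.7 kcal/mol eight times out of ten; the lower member stays the lower in 191 of 197 pairs that can be ranked; a difference changes by 0.3 kcal/mol in the median, a reaction energy on its own shifts by 3.1 kcal/mol: at least twice as much; the accuracy of the continuum model is not what these counts test. For this pair the rule is off by 0.1 kcal/mol, a miss within the 0.7 kcal/mol that covers eight pairs in ten; in the gas phase as in the conductor-like model of toluene, the lower reaction energy belongs to the trifluoromethyl member.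

How often such an estimate holds was counted on some computed cases of the class; for further cases it may hold less often.

With the geometries unchanged, a better level, ωB97M-V/def2-TZVP, gives gas-phase reaction energies of -65.8 kcal/mol for the trifluoromethyl member and -59.9 kcal/mol for the hydroxymethyl member.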